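At what share of its path does the saddle point of the step `CC(C)[C:9]1=[CH:4][CH2:3][S:6](=O)(=O)[CH2:7][CH:2]=[C:5]1C>>CC(C)/[C:9](=[C:5](\C)[CH:2]=[CH2:7])[CH:4]=[CH2:3].O=[S:6]=O` stand, and where does that place it among the steps of its class?

C9 carries an isopropyl group and C5 carries a methyl group, and these two carbons are bonded to each other. Each of them is also the inner end of a carbon-carbon double bond: C9 is double-bonded to C4, and C5 is double-bonded to C2. C4 and C2 each bear one hydrogen and no other group. Next along the ring stand C3, bonded to C4, and C7, bonded to C2. Both are methylene carbons, and both are bonded to S6. S6 carries two oxygens as well, each drawn with a double bond. The reactant `C[C:5]1=[CH:2][CH2:7][S:6](=O)(=O)[CH2:3][CH:4]=[C:9]1C(C)C` is a seven-membered ring of six carbons and one sulfur atom. Along this ring, the path from S6 through C3 and C4 reaches the isopropyl-bearing C9, and the path from S6 through C7 and C2 reaches the methyl-bearing C5.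

As drawn, from left to right, this step is a cheletropic loss of sulfur dioxide from a 2,7-dihydrothiepine 1,1-dioxide to a hexa-1,3,5-triene whose middle double bond is cis along the chain. In the triene that forms, the chain runs cis through the middle double bond, so the two other groups on that bond, one of them a methyl group, stand cis to each other; whether the bond is labelled E or Z depends only on the priority ranks of its groups.

Two bonds break in this step, C7-S6 and C3-S6, and no new bond forms between atoms that were apart. S6 leaves with its two oxygens as sulfur dioxide, `O=S=O`. The six carbons stay joined in one open chain, `[CH2:7]=[CH:2]/[C:5](C)=[C:9](\[CH:4]=[CH2:3])C(C)C`, which runs C3, C4, C9, C5, C2, C7. C7-C2 rises to a double bond, C4-C3 rises to a double bond, and C5-C9 rises to a double bond. C2-C5 drops to a single bond, and C9-C4 drops to a single bond. C3 and C7, the methylene carbons once bonded to sulfur, become the two ends of the chain, each with its two hydrogens. The isopropyl group stays on C9 and the methyl group stays on C5. The quantity asked for is the share of their change that the two breaking bonds have made at the saddle point.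

At B3LYP-D3(BJ)/def2-SVP in the gas phase: electronic energies, counted from the minimum at the reactant end of the path; a bond's progress is the share made of its change in Wiberg bond order between the path's two ends. The step has a barrier of 22.8 kcal/mol and a reaction energy of +14.9 kcal/mol. The saddle point in numbers: C7-S6 2.52 Å (bond order 0.19) and C3-S6 2.28 Å (bond order 0.32). At the saddle point the two breaking bonds have come 66% of their way on the mean; its class, 106 steps computed alike, has a median of 64%, with eight of ten from 59% to 67%: this step lies at the upper edge of that span, within a point of its end. Of these steps the half with a reaction energy of +12.3 kcal/mol or under has its saddle points at a median of 63%, the other half at 65%: 2 points apart, the less uphill half the less far along, but step by step the tie is weak (a correlation of +0.47 between reaction energy and progress; under +0.50): in this class the two halves do not part clearly; this step is of the more uphill half. The 167 classes computed alike, cut in three by their median reaction energies: in the most downhill third (-107.9 kcal/mol to -35.0 kcal/mol) the classes' saddle points lie at a median of 26%, in the middle third at 39%, in the third at the uphill end (-7.8 kcal/mol to +38.4 kcal/mol) at 51%; this step's class, at +12.3 kcal/mol, is of the last third; for related steps textbooks know this direction, the more downhill the earlier the saddle point, as the Hammond postulate. A next step of this step's class has 5 points to allow for around the class's median: eight of ten or more of its steps keep within that. On the same geometries the more reliable ωB97M-V/def2-TZVP gives this step a barrier of 39.7 kcal/mol and a reaction energy of +25.7 kcal/mol. At ωB97M-V/def2-TZVP the median reaction energy for this step's class would be about +22 kcal/mol in place of +12.3 kcal/mol.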